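Student: How high is the barrier when these two molecules join, and what does the saddle point look like?

Let us begin with what a forecaster had in hand. It saw the drawn structures, the list of bonds that change, the method and the question. It saw no computed number. The molecules themselves: partner A is `Br[c:8]1[cH:2][cH:1]o[cH:6]1`, which bears C1, C2, C6 and C8, and partner B is `[CH2:5]=[C:7](C)C=O`, which bears C5 and C7. The whole change reads `Br[c:8]1[cH:2][cH:1]o[cH:6]1.C[C:7](C=O)=[CH2:5]>>C[C@@:7]1(C=O)[C@@H:6]2O[C@@H:1]([CH:2]=[C:8]2Br)[CH2:5]1`. In the drawing, partner A is a ring of five atoms with one oxygen, and C1 and C6 are the two carbons next to that oxygen. The bromine stands on C8, the neighbour of C6. In partner B, C5 is a methylene end, and C7 carries both the methyl group and the aldehyde group. C1-C5 forms and C6-C7 forms, so a new ring closes across partner A. At the transition state the reacting atoms make a ring of six atoms, and the approach asked about is exo, with partner B s-cis.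

Now the forecast. The forecaster reasoned that C5 would bond tightly to C1, since C5 is unsubstituted and was thought to be made electron-poor by the aldehyde. It expected C6-C7 to stay long, because C7 carries two groups and C6 lies beside the carbon with the bromine. The forecaster argued that partner A should be a reluctant partner, so the barrier should stand above that of an open-chain analogue. It thought that the methyl group would add cost and that the bromine would be of no help. The forecaster concluded that the forming bonds would still be long and the ring only partly distorted, so the transition state should be early.

Then the calculation, starting with geometry. For the bond at the methylene end, the optimised saddle point has a C1-C5 distance of 1.89 Å at the transition state. On this length, the forecast of 2.12 Å for C1-C5 is 0.23 Å longer than the calculated value. The other new bond is found with a C6-C7 distance of 2.54 Å. The forecast of 2.55 Å for C6-C7 is 0.01 Å longer than the calculated value and counts as a hit.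

How far have the two bonds come? A word on the measures is needed here: the charges are IAO charges and the bond orders are of Wiberg's kind, in the IAO basis, at B3LYP-D3(BJ)/def2-SVP. By these measures, C1-C5 has made 59% of its change in bond order at the transition state, while C6-C7 has made 25% of its change in bond order. Averaging is done for us: on average the two forming bonds stand at 42% of their change in bond order. Regarding the place of the saddle point along the path, the blind forecast that the transition state would be early does not hold: this is a central transition state.

Finally your question about the height. The convention comes in ahead of any energy: what follows is electronic energy at ωB97M-V/def2-TZVP on geometries from B3LYP-D3(BJ)/def2-SVP in the gas phase wherever nothing else is named, with each barrier counted from the separated molecules. The geometry method itself yields a barrier in electronic energy above the separated molecules at B3LYP-D3(BJ)/def2-SVP in the gas phase that comes to 16.2 kcal/mol. The refined energy is a barrier in electronic energy above the separated molecules at ωB97M-V/def2-TZVP//B3LYP-D3(BJ)/def2-SVP in the gas phase that comes to 21.4 kcal/mol. As to the height, the blind forecast of 20.0 kcal/mol for the barrier in electronic energy above the separated molecules at ωB97M-V/def2-TZVP//B3LYP-D3(BJ)/def2-SVP in the gas phase lies 1.4 kcal/mol under the calculated value and counts as a hit.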